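Two new bonds have to be made in `O=c1o[cH:7][cH:6][cH:2][cH:9]1.COC(=O)[C:4](OC(C)=O)=[CH2:3]>>COC(=O)[C@@:4]1(OC(C)=O)[C@H:9]2C(=O)O[C@H:7]([CH:6]=[CH:2]2)[CH2:3]1`: C9-C4 and C7-C3. Nothing in the drawing has to come apart. The ring oxygen stays on C7 and the lactone carbonyl stays on C9, so those two atoms remain linked through that bridge. What is left is a reshuffling of double bonds, the part I check on any drawing like this. C4-C3 drops to a single bond, C9-C2 drops to a single bond, and C6-C7 drops to a single bond, while C2-C6 rises to a double bond. Reading the product, C9, C2, C6, C7, C3 and C4 now make a six-membered carbon ring, and C4 carries both the acetoxy group and the methyl ester group.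

The step drawn here, read from left to right, is a Diels-Alder reaction of a 2-pyrone with an alkene.

Three plain questions come up when planning this step. How high is the barrier? How much energy does the step give back? And how much do those two numbers shift from one level of theory to another?

The saddle point and the minima on both sides were optimised at B3LYP-D3(BJ)/def2-SVP, and each other level below is a single point on those geometries. The saddle point has the s-trans shape: the non-reacting carbonyl group on C4 has its oxygen on the side of its bond to C4 away from the double bond C4-C3.

Unless something else is named, an energy here is an electronic energy at B3LYP-D3(BJ)/def2-SVP in the gas phase, and a barrier is counted from the separated molecules. The step faces a 13.6 kcal/mol barrier in electronic energy above the separated molecules at B3LYP-D3(BJ)/def2-SVP in the gas phase. From reactants to product, the calculation gives a reaction energy of -26.5 kcal/mol in electronic energy between the separate, relaxed molecules of the two sides at B3LYP-D3(BJ)/def2-SVP in the gas phase.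

Next comes a single point on those same structures. This single point puts in front of the step an 18.7 kcal/mol barrier in electronic energy above the separated molecules at ωB97M-V/def2-TZVP//B3LYP-D3(BJ)/def2-SVP in the gas phase. For the whole step there is a reaction energy of -31.7 kcal/mol in electronic energy between the separate, relaxed molecules of the two sides at ωB97M-V/def2-TZVP//B3LYP-D3(BJ)/def2-SVP in the gas phase. In electronic energy in the gas phase, the change from B3LYP-D3(BJ)/def2-SVP to ωB97M-V/def2-TZVP//B3LYP-D3(BJ)/def2-SVP raises the barrier, counted from the separated molecules, by 5.2 kcal/mol.

The last single point stands on those structures too. The same saddle point now carries a 19.8 kcal/mol barrier in electronic energy above the separated molecules at ωB97X-D/6-311+G(d,p)//B3LYP-D3(BJ)/def2-SVP in the gas phase. Reactants and product are separated by a reaction energy of -29.7 kcal/mol in electronic energy between the separate, relaxed molecules of the two sides at ωB97X-D/6-311+G(d,p)//B3LYP-D3(BJ)/def2-SVP in the gas phase. In electronic energy in the gas phase, the change from B3LYP-D3(BJ)/def2-SVP to ωB97X-D/6-311+G(d,p)//B3LYP-D3(BJ)/def2-SVP raises the barrier, counted from the separated molecules, by 6.2 kcal/mol.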